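`O=[C:1]=[CH:5]F.CC(C)=[C:9]=[O:4]`

I look at what sits on the reacting atoms. On the left stand two ketenes. In the ketene with fluorine, C1 is the central carbon and carries the carbonyl oxygen. Its neighbour C5 carries one fluorine and one hydrogen. In the ketene with methyl groups, C9 is the central carbon and O4 is its oxygen. The other neighbour of C9 is a carbon with two methyl groups. Each partner brings a cumulated pair of double bonds.

The reaction as drawn is `O=[C:1]=[CH:5]F.CC(C)=[C:9]=[O:4]>>CC(C)=[C:9]1[C@H:5](F)[C:1](=O)[O:4]1`.

The step drawn here, read from left to right, is a [2+2] cycloaddition of two ketenes to a 4-alkylidene beta-lactone (the diketene type).

Now I read the drawn change, one bond at a time. C5-C9 forms. C1-O4 forms. C5-C1 drops to a single bond. C9-O4 drops to a single bond. The ketene with fluorine gives C1 and C5 to the ring. The ketene with methyl groups gives C9 and O4. The ring runs C9, C5, C1, O4 and back to C9. The carbonyl oxygen stays on C1. The carbon with the two methyl groups stays doubly bonded to C9, outside the ring. The product has a four-membered ring of three carbons and one oxygen. I commit to that bookkeeping: two bonds form, and nothing breaks outright.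

What would one expect from these structures alone? The forecaster reasoned that the central carbon C9 would be the electrophilic site. It argued, mistakenly, that the two methyl groups would make C9 more electrophilic still; methyl groups are electron donors and, if anything, make it less so. The forecaster thought that C5 would be the nucleophilic end of its ketene. It reasoned that the fluorine would leave C5 a competent nucleophile. C5 should then attack C9 first, with negative charge building on O4. The forecaster expected O4 to swing onto C1 after that and close the ring. It pictured that closure as a second stage behind the single saddle point, so the path should run in two stages. The forecaster argued that both partners would offer low-lying empty orbitals. It reasoned that the forming ring would work against that, and it expected a barrier between those two pulls. The forecaster judged that the transition state would be central.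

Now I follow the path from the reactant end. I fix the conventions before I read anything. Energies are given in electronic energy at B3LYP-D3(BJ)/def2-SVP in the gas phase, unless something else is named, and a barrier is counted from the complex of the two partners. By bond order is meant the Wiberg bond order in the IAO basis.

My two bonds to watch are C5-C9 and C1-O4. I begin at the opening of the stretch and read both there. At 3% of the stretch of the path in which the bonds change the electronic energy at B3LYP-D3(BJ)/def2-SVP in the gas phase is 9.6 kcal/mol above the complex of the two partners, with C5-C9 at 2.46 Å (bond order 0.08), C1-O4 at 2.48 Å (0.04).

Where is the saddle point? The transition state comes at 30% of the stretch of the path in which the bonds change. How high is it? The computed climb is a barrier in electronic energy above the complex of the two partners at B3LYP-D3(BJ)/def2-SVP in the gas phase that comes to 16.5 kcal/mol. Beside it stands a barrier in electronic energy above the complex of the two partners at ωB97M-V/def2-TZVP//B3LYP-D3(BJ)/def2-SVP in the gas phase that comes to 16.8 kcal/mol. As to the height, the blind forecast of 22.0 kcal/mol for the barrier in electronic energy above the complex of the two partners at B3LYP-D3(BJ)/def2-SVP in the gas phase was 5.5 kcal/mol too high. The blind forecast that the transition state would be central does not hold: judged by how far the bond changes have come, the transition state is early.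

Next question. Do the bonds change together or one after the other? I compare the two at the saddle point. At the transition state, C5-C9 is further along than C1-O4. Then I track each bond on its own along the path. C5-C9 reaches half of its change at 37% of the stretch of the path in which the bonds change. C1-O4 reaches half of its change at 55% of that stretch. On the sequence, the blind forecast that C5-C9 would change before C1-O4 along the path holds: along the path C5-C9 changes before C1-O4.

How many stages does the path have? The forecast that the path would run in two stages does not hold: the path runs in one stage.

Last I go on to a point at the close of the stretch, and I read the same two bonds there. At 99% of the stretch of the path in which the bonds change the electronic energy at B3LYP-D3(BJ)/def2-SVP in the gas phase is 25.6 kcal/mol below the complex of the two partners, with C5-C9 at 1.52 Å (bond order 0.95), C1-O4 at 1.41 Å (0.94). The point at 99% of that stretch is not the path's end: its energy stands 13.4 kcal/mol above the minimum at the product end of the path. The calculation gives a -39.0 kcal/mol reaction energy in electronic energy between the minima at the two ends of the path at B3LYP-D3(BJ)/def2-SVP in the gas phase.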